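How high is the barrier for `S1C(=O)NC([C@@H]1Cc1ccc(C(/[CH:5]=[CH:8]/c2occc2)=O)cc1)=O.C1[CH:6]=[CH:4][CH:2]=[CH:9]1>>o1cccc1[C@H:8]1[C@@H:6]2[CH:4]=[CH:2][C@H:9]([C@@H:5]1C(=O)c1ccc(cc1)C[C@H]1C(=O)NC(S1)=O)C2`, and how long are the two new bonds at its transition state?

The forecaster reasoned at once that cyclopentadiene would serve as the four-carbon diene and the enone double bond C5-C8 as the two-carbon partner, with both new bonds forming in one step. The forecaster was shown the structures, the changing bonds, the method and what was asked, and no number. It judged the thiazolidinedione and its benzyl linker to be remote spectators. The forecaster reasoned that the aryl ketone would pull electrons from the alkene and lower its acceptor orbital. It argued that C8, the beta carbon of the enone, should carry the larger coefficient in that orbital, so the diene should attack there first. The forecaster pictured C5 as keeping enolate-like character, and it assumed that charge would flow toward the carbonyl. It concluded that C8-C6 would be the more advanced and shorter of the new bonds at the transition state.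

The forecaster then thought about the furyl group on C8. It reasoned that this group would donate electrons into the enone and make the alkene less electrophilic. It expected this to narrow the difference between the two new bonds. The forecaster thought that this alkene would react less readily than a simple vinyl ketone. It reasoned that the partial loss of furyl conjugation would add to the barrier of a simple activated alkene.

Now to the calculation.

The drawing shows a Diels-Alder reaction.

Both geometries and energies stem from OrbMol v2, a neural network potential. The potential was fitted to ωB97M-V with def2-TZVPD. Geometries and energies both include a correction from a small network taught on related steps at the potential's target DFT level.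

Throughout, the measure is gas-phase electronic energy, from the isolated molecules.

The reaction as drawn comes with an energy of reaction of -26.8 kcal/mol between the separate, relaxed molecules of the two sides. The step has a barrier that comes to 11.1 kcal/mol. The blind guess of 14.0 kcal/mol for the barrier ended up 2.9 kcal/mol too high. One starting conformer stands behind the barrier.

Next, look at the bonds, patiently and one at a time. In the reactants, C5-C8, C6-C4 and C2-C9 are drawn as double bonds and C4-C2 as a single bond. In the product, C8-C6 and C5-C9 are new bonds, C5-C8, C6-C4 and C2-C9 are single bonds, and C4-C2 is a double bond. For these comparisons, the charges and the Wiberg bond orders come from GFN2-xTB.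

The calculation assigns a bond order of 1.39 for C5-C8 in the transition structure and a bond order of 1.42 for C6-C4. Beside these stand a bond order of 1.41 for C4-C2 and a bond order of 1.48 for C2-C9.

The product has a C8-C6 separation of 1.57 Å at the product end of the path and C5-C9 measuring 1.57 Å at the product end.

Now take the new bonds in the saddle-point structure. The one at C8 shows a bond order of 0.38 for C8-C6 in the transition structure and C8-C6 measuring 2.10 Å in the transition structure. The guess of 2.12 Å for C8-C6 proved 0.02 Å too long.

The one at C5 shows a bond order of 0.27 for C5-C9 and C5-C9 measuring 2.30 Å at the saddle. The forecast of 2.40 Å for C5-C9 lay 0.10 Å too long.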